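A: Look at the groups around the reacting atoms in `C/[CH:8]=[CH:5]/[CH2:9][O:11][c:1]1cc[c:6](C(=O)C(F)(F)F)[cH:10][cH:3]1>>C[C@@H:8]([CH:5]=[CH2:9])[C@@H:3]1[C:1](=[O:11])C=C[C:6](C(=O)C(F)(F)F)=[CH:10]1`. C8 carries a methyl group and is double-bonded to C5. C5 joins C9, a methylene carbon tied to O11. O11 sits on the ring carbon C1, C3 is the ring carbon beside it that bears a hydrogen, and a trifluoroacetyl group stands on C6, para to C1.

B: Which bonds must change?

A: C3-C8 forms and O11-C9 breaks. In the product as drawn, C1-O11 rises to a double bond, C9-C5 rises to a double bond and C5-C8 drops to a single bond. In the ring, C3-C1 and C3-C10 drop to single bonds, and C10-C6 gains double-bond character. The six-atom ring at the transition state is a chair.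

B: How would you name the step?

A: The step drawn here, read from left to right, is a Claisen-type [3,3]-sigmatropic rearrangement of an allyl vinyl or allyl aryl ether, sulfide or amine.

B: What would one expect from the structures for the climb?

A: The forecaster reasoned that the ether would give up its aromatic ring and a push-pull stabilization between the oxygen and the trifluoroacetyl group. It reasoned that this group would make C3 less nucleophilic toward C8. It expected the methyl group on C8 to add a small penalty at the forming bond. The forecaster concluded that these effects would raise the barrier.

B: And for the end point?

A: The forecaster reasoned that trading a carbon-oxygen single bond and a carbon-carbon double bond for a carbonyl and a carbon-carbon single bond would release energy. It reasoned that the lost ring stabilization would largely cancel this gain, and that the dienone would end uphill of the ether.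

B: Then to the calculation. What are its terms?

A: Here the level is ωB97M-V/def2-TZVP//B3LYP-D3(BJ)/def2-SVP in the gas phase, energies are told in electronic energy and a barrier is measured from the reactant at its lowest located minimum, save where something else is named.

B: How high is the climb?

A: The step faces a barrier that comes to 40.0 kcal/mol above the reactant at its lowest located minimum, in electronic energy at ωB97M-V/def2-TZVP//B3LYP-D3(BJ)/def2-SVP in the gas phase. The blind forecast of 33.0 kcal/mol for the barrier in electronic energy above the reactant at its lowest located minimum at ωB97M-V/def2-TZVP//B3LYP-D3(BJ)/def2-SVP in the gas phase lies 7.0 kcal/mol under the calculated value.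

B: What do other levels make of the same structures?

A: One set of structures, the saddle point and the minima on both sides as optimised at B3LYP-D3(BJ)/def2-SVP, gives a barrier in electronic energy above the reactant at its lowest located minimum in the gas phase of 33.5 kcal/mol at B3LYP-D3(BJ)/def2-SVP, 39.6 kcal/mol at M06-2X/6-311+G(d,p), 37.6 kcal/mol at PBE0-D3(BJ)/def2-SVP, 36.2 kcal/mol at PBE0-D3(BJ)/def2-TZVP and 40.0 kcal/mol at ωB97M-V/def2-TZVP.

B: And counted against the level that produced the geometries?

A: From B3LYP-D3(BJ)/def2-SVP to M06-2X/6-311+G(d,p)//B3LYP-D3(BJ)/def2-SVP the barrier, counted from the reactant at its lowest located minimum, rises by 6.1 kcal/mol; both barriers are in electronic energy in the gas phase. Next, from B3LYP-D3(BJ)/def2-SVP to PBE0-D3(BJ)/def2-SVP//B3LYP-D3(BJ)/def2-SVP the barrier, counted from the reactant at its lowest located minimum, rises by 4.1 kcal/mol; both barriers are in electronic energy in the gas phase. The third comparison runs alike: from B3LYP-D3(BJ)/def2-SVP to PBE0-D3(BJ)/def2-TZVP//B3LYP-D3(BJ)/def2-SVP the barrier, counted from the reactant at its lowest located minimum, rises by 2.7 kcal/mol; both barriers are in electronic energy in the gas phase.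

B: Where does the step lead?

A: The path ends with a reaction energy of 15.1 kcal/mol between the minima at the two ends of the path, in electronic energy at ωB97M-V/def2-TZVP//B3LYP-D3(BJ)/def2-SVP in the gas phase. The geometry's own level shows a reaction energy of 17.5 kcal/mol between the minima at the two ends of the path, in electronic energy at B3LYP-D3(BJ)/def2-SVP in the gas phase. The two species have a reaction energy of 13.5 kcal/mol between the reactant and the product, each at its lowest located minimum, in electronic energy at ωB97M-V/def2-TZVP//B3LYP-D3(BJ)/def2-SVP in the gas phase. The blind forecast of 4.0 kcal/mol for the reaction energy in electronic energy between the reactant and the product, each at its lowest located minimum at ωB97M-V/def2-TZVP//B3LYP-D3(BJ)/def2-SVP in the gas phase lies 9.5 kcal/mol under the calculated value.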